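`N#C[C@@H:2]1[C:4](=O)[CH:6]=[C:8]1c1ncco1`

The cyano group and a hydrogen sit on C2. The carbonyl oxygen sits on C4, and a hydrogen sits on C6. The oxazole ring sits on C8, joined through the carbon between its nitrogen and its oxygen. C2 is the saturated carbon of the ring and is bonded to both C4 and C8, while C6 and C8 share the double bond of the ring. The carbocycle of the reactant has four ring atoms.

What does the step do to these atoms? As drawn, it is `N#C[C@@H:2]1[C:4](=O)[CH:6]=[C:8]1c1ncco1>>N#C/[CH:2]=[C:8](\c1ncco1)[CH:6]=[C:4]=O`. As drawn, from left to right, this step is an electrocyclic ring opening of a cyclobutenone to a vinylketene.

Which bonds are involved? C4-C2 breaks. C8-C2 rises to a double bond, C4-C6 rises to a double bond, and C6-C8 drops to a single bond. In the drawn product the cyano group is still on C2 and the oxazole ring is still on C8, and C4 still holds its oxygen. The ring itself is gone.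

In how many stages might all this happen? From the structures, the forecaster reasoned that the ring electrons would reorganize at once. It pictured a single transition state. It expected no intermediate and no hidden second event along the way.

How high should the barrier be? The forecaster reasoned that the cyano group on C2 should lower the barrier relative to an unsubstituted ring. It argued that an accepting group there could interact with the orbital developing as the bond lengthens. The forecaster thought that the oxazole ring on C8 would extend the conjugated system and stabilize the late part of the path to a smaller extent. It concluded that the barrier should lie somewhat below what a bare cyclobutenone would need.

Where on the path should the saddle point lie? The forecaster reasoned that the step should be close to thermoneutral. It concluded that the transition state would be central, with the breaking bond partly extended and the terminal groups partly rotated.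

What does the calculation find along the path? Unless something else is named, an energy here is an electronic energy at B3LYP-D3(BJ)/def2-SVP in the gas phase, and a barrier is counted from the minimum at the reactant end of the path. The bond orders are of Wiberg's kind, in the IAO basis and the charges are IAO charges.

How does C4-C2 stand near the start of the stretch in which the bonds change? At 5% of the stretch of the path in which the bonds change the electronic energy at B3LYP-D3(BJ)/def2-SVP in the gas phase is 6.9 kcal/mol above the minimum at the reactant end of the path, with C4-C2 at 1.69 Å (bond order 0.80).

What does the same bond look like at the top of the path? At 58% of that stretch the energy is 17.4 kcal/mol, with C4-C2 at 2.13 Å (bond order 0.39).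

At 58% of that stretch the path is not yet at its end: the energy there lies 25.8 kcal/mol above the minimum at the product end of the path. The step has a reaction energy in electronic energy between the minima at the two ends of the path at B3LYP-D3(BJ)/def2-SVP in the gas phase that comes to -8.4 kcal/mol. At this level the step is more downhill than the forecaster's guess of close to thermoneutral.

How high is the pass over which the molecule has to go? The calculation gives a barrier of 17.4 kcal/mol in electronic energy above the minimum at the reactant end of the path at B3LYP-D3(BJ)/def2-SVP in the gas phase. Right beside it stands a barrier of 21.4 kcal/mol in electronic energy above the minimum at the reactant end of the path at ωB97M-V/def2-TZVP//B3LYP-D3(BJ)/def2-SVP in the gas phase. The blind forecast of 27.0 kcal/mol for the barrier in electronic energy above the minimum at the reactant end of the path at B3LYP-D3(BJ)/def2-SVP in the gas phase came out 9.6 kcal/mol too high.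

Where does the saddle point lie on the stretch? The transition state lies at 58% of the stretch of the path in which the bonds change. For the breaking bond, C4-C2 reaches half of its change at 53% of that stretch. The blind forecast that the transition state would be central holds: judged by how far the bond changes have come, the transition state is central.

And what shape does the path have? The forecast that the path would run in one stage holds: along the path the bonds change in one stage.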